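`CC/[CH:5]=[N+:6](/C)[O-:4].CC[C:9]#[C:3]C`

Five atoms make up the ring in which the bonds change: C5, N6 and O4 of one molecule, C3 and C9 of the other, as drawn in `CC/[CH:5]=[N+:6](/C)[O-:4].CC[C:9]#[C:3]C>>CC[C@@H:5]1[N:6](C)[O:4][C:9](CC)=[C:3]1C`. One molecule is a nitrone. Its C5 carries a hydrogen and an ethyl group and stands double-bonded to N6; N6 bears a methyl group and a formal positive charge, and is joined to O4, which bears a formal negative charge. The other molecule is an alkyne with its triple bond between C3 and C9, and its two ends differ as drawn: a methyl group sits on C3 and an ethyl group on C9. The nitrone's carbon end meets the methyl-bearing alkyne carbon, where the new bond C5-C3 forms, and its oxygen end meets the ethyl-bearing alkyne carbon, where the new bond O4-C9 forms. At the same atoms, C5-N6 drops to a single bond and C3-C9 drops to a double bond. The product is a neutral molecule with a new ring of five atoms, in which C5 is a stereocentre bearing hydrogen, ethyl, N6 and C3. This reaction's class has a card (the numbers of one class's reactions, counted together), which rests on 57 reactions of our own computing; each is, as drawn, a 1,3-dipolar cycloaddition of a nitrone to an alkyne; without exception they pair a nitrone with a disubstituted alkyne. Energies are electronic energies at ωB97M-V/def2-TZVP//B3LYP-D3(BJ)/def2-SVP in the gas phase; a barrier counts from the separated molecules. From 6.5 kcal/mol to 14.5 kcal/mol run the middle eight tenths of the card's barriers; the median of all is 12.0 kcal/mol. With each member left out in turn, the median of the others misses its barrier by 2.3 kcal/mol on the mean and comes within two kcal/mol for 61% of them. Left out in its turn, this reaction is given 11.9 kcal/mol. This reaction's own calculation finds a barrier of 16.3 kcal/mol. This reaction's barrier falls over the upper end of the span of eight of ten of the card's barriers. The estimate came out 4.4 kcal/mol too low, a miss larger than the card's mean error of 2.3 kcal/mol. At the saddle point, C5-C3 spans 2.07 Å to 2.28 Å over the card's middle eight tenths, is estimated at 2.20 Å and calculated at 2.19 Å; O4-C9 spans 2.02 Å to 2.32 Å over the card's middle eight tenths, is estimated at 2.12 Å and calculated at 2.16 Å.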